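The bonds to be made in `COC(OC)[c:7]1[n:11][n:1][cH:3][n:4][n:6]1.[CH:8]#[CH:10]>>COC(OC)[C@@:7]12[N:11]=[N:1][C@@H:3]([N:4]=[N:6]1)[CH:10]=[CH:8]2` are C7-C8 and C3-C10, and no bond has to be broken outright. As drawn, from left to right, this step is a Diels-Alder reaction of an azine with an alkyne. The azine is a tetrazine, a six-membered ring of four nitrogen and two carbon atoms in which C7 and C3 stand opposite each other, with N11 and N1 between them on one side and N4 and N6 on the other. C7 carries a dimethoxymethyl group, a carbon bearing two methoxy groups and one hydrogen, and C3 carries a hydrogen. The alkyne is ethyne, with one hydrogen each on C8 and C10. The C8-C10 triple bond drops to a double bond. In the azine ring, C7-N6, C7-N11, N4-C3 and N1-C3 drop to single bonds, while N6-N4 and N11-N1 rise to double bonds. The product is bicyclic: C7 and C3 are bridgeheads joined by three two-atom bridges, the new one being C8-C10, and C7 now bears the dimethoxymethyl group, C3 its hydrogen, each beside three ring bonds. On geometries from B3LYP-D3(BJ)/def2-SVP throughout: electronic energies in the gas phase, with barriers from the separated molecules. 14.6 kcal/mol at M06-2X/def2-TZVP, 15.1 kcal/mol at ωB97M-V/def2-TZVP: this step's barrier moves by +0.5 kcal/mol between the two. Computed alike, 182 steps of its class show a median move of -0.2 kcal/mol; eight of ten moves range from -0.7 kcal/mol to +0.2 kcal/mol: this step lies over the upper end of that span. The class's median move, -0.2 kcal/mol, is slight, and the allowance is what counts; the class's median added to the barrier at M06-2X/def2-TZVP estimates the barrier at ωB97M-V/def2-TZVP for a next step computed alike, 0.5 kcal/mol being the allowance: eight of ten or more of the counted steps lay inside. With nothing added this step's barriers at M06-2X/def2-TZVP and at ωB97M-V/def2-TZVP lie 0.5 kcal/mol apart; the class's median added gives a sum of 14.4 kcal/mol, 0.7 kcal/mol away: outside the allowance; for this one step adding the median widens the miss. The 182 steps counted do not include this step.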